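Read as drawn, the reactant `FC(F)(F)C(F)(F)[C:6]1=[CH:8][CH2:2][CH2:5]1` has a single substituent on its ring, a pentafluoroethyl group, and that group sits on C6, one of the two alkene carbons. The group is attached through its difluoromethylene carbon, which bears two fluorine atoms and a trifluoromethyl group. All five fluorine atoms lie on this substituent, and none stands on a ring carbon. The other alkene carbon, C8, bears one hydrogen atom. C2 and C5 are methylene carbons, each with two hydrogen atoms. The ring has four members, closed in the sequence C6, C8, C2, C5. The substituted carbon C6 is bonded directly to C5, so the group stands next to one end of the C2-C5 bond. The other end of that bond, C2, has C8 as its neighbour, and C8 carries hydrogen alone. The ring is therefore unsymmetrical as drawn.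

The reaction as drawn is `FC(F)(F)C(F)(F)[C:6]1=[CH:8][CH2:2][CH2:5]1>>FC(F)(F)C(F)(F)[C:6]([CH:8]=[CH2:2])=[CH2:5]`.

The step drawn here, read from left to right, is an electrocyclic ring opening of a cyclobutene.

Four carbon atoms carry the change: C2, C5, C6 and C8. Between the two structures, C2-C5 breaks, and it is the one bond lost. C2-C8 rises to a double bond. C6-C5 rises to a double bond. C8-C6 drops to a single bond. No pair of atoms that is unbonded in the reactant becomes bonded in the product, and no hydrogen or fluorine atom moves, so the two structures are isomers. The product `[CH2:2]=[CH:8][C:6](=[CH2:5])C(F)(F)C(F)(F)F` holds no ring. Its four former ring carbons form an open chain, running C5, C6, C8, C2, with a double bond at each end of the chain and a single bond in its middle. C2 and C5 are now methylene ends, each still with its two hydrogen atoms, and C8 still bears its one hydrogen atom. The pentafluoroethyl group stays on C6, an inner carbon of this diene. The carbon-fluorine bonds and the bond joining C6 to the substituent are drawn alike on both sides.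

Energies are electronic, at B3LYP-D3(BJ)/def2-SVP in the gas phase, counted from the minimum at the reactant end of the path; how far a bond has come means the share made of its change in Wiberg bond order between the path's two ends. This step's barrier is 35.1 kcal/mol and its reaction energy -7.4 kcal/mol. The saddle point has C2-C5 at 2.15 Å (bond order 0.62). 41%: so far the breaking bond has come at the saddle point; over 210 steps of the class, computed alike, the median is 45%, and the middle eight tenths run from 41% to 49%: this step lies at the lower edge of that span, within a point of its end. These steps split at their median reaction energy, -9.5 kcal/mol: the more downhill half has its saddle points at a median of 46%, the other half at 43%: 3 points apart, the more downhill half the further along, but step by step no tie bears it out (a correlation of +0.08 between reaction energy and progress): in this class the two halves do not part clearly; this step is of the less downhill half. Three classes computed alike, in the order of their median reaction energies, each with that median and with the median of how far the bonds have come at its saddle points: 120 steps of the kind a 1,3-dipolar cycloaddition of an azomethine imine to an alkene: -37.5 kcal/mol, 31%; 68 steps of the kind a [2+2] cycloaddition of two ketenes to a cyclobutane-1,3-dione: -27.8 kcal/mol, 39%; this step's own class, 210 steps: -9.5 kcal/mol, 45%. Eight of ten or more of the steps of this step's class keep within 4 points of its median; allow for as much on a next step of the class.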